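Here is the step: `[Pd+:4]<-1<-2(<-[CH2:5]=[CH:7]1C#[N:6])([c:2]1cc([nH]c1Br)C(NC[C@@H]1Cc3sc([NH2:1])nc3CC1)=O)<-[P:8](C(C)C)(C(C)C)CC[P:3]2(C(C)C)C(C)C>>[Pd+:4]<-1<-2(<-[P:3](C(C)C)(CC[P:8]2(C(C)C)C(C)C)C(C)C)[C@H:7]([CH2:5][c:2]12c(Br)[nH]c(C(NC[C@H]1CCc3nc(sc3C1)[NH2:1])=O)c2)C#[N:6]`. Start at the far end, at the amino group with its hydrogen H1, on a thiazole ring fused to a six-membered carbon ring. The geometries and energies are those of OrbMol v2 (a neural network potential). From that carbon ring, a methylene leads to the amide nitrogen, and the amide carbonyl sits on a pyrrole. Walk round the pyrrole past its ring nitrogen, which carries a hydrogen, to the carbon with the bromine, and the next atom is C2, the carbon on Pd4. What happens here is the shift of an aryl carbon from cationic palladium to a bound alkene. Arrows in the drawing mark atoms through which ligands lend electrons to the metal, and arrows from neighbouring carbons stand together for one side-on hold. In the starting complex Pd4 bears bis(diisopropylphosphino)ethane. The alkene is acrylonitrile, with C5 as its methylene end and C7 as the end with the nitrile, whose nitrogen is N6. As drawn, C2-C5 forms, Pd4-C5 breaks, C5-C7 drops from a double to a single bond, Pd4-C7 goes from a dative to a single bond and Pd4-C2 loosens. This is one step of the cycle, from a complex treated as formed. The whole carries a single positive charge, and the counterion was left out.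

Which atoms sit opposite each other on Pd4? On Pd4, C2 lies opposite P3 at the start and C7 opposite P8 at the end, and no rearranged form was computed. Does the alkene have to turn before it reacts? The alkene starts near the plane of the other ligands, so no turn from an upright form is in the barrier. Does C2 leave the metal? C2 stays on Pd4 at the end in a looser hold, drawn as an arrow.

How far do the reacting carbons travel? C2-C5 passes from 2.70 Å before the step to 2.06 Å at the saddle point and to 1.51 Å after the step. What happens at the metal? Pd4-C2 is 2.05 Å before the step and 2.10 Å at the saddle point. Pd4-C5 passes from 2.38 Å through 2.37 Å in the transition state to 2.72 Å. Pd4-C7 is 2.18 Å in the transition state and 2.09 Å after the step. What becomes of the alkene carbons? C7-C5 runs from 1.36 Å before the step to 1.42 Å in the transition structure and to 1.54 Å after the step. And the phosphorus atoms? Pd4-P3 is 2.36 Å before the step, 2.31 Å at the saddle and 2.25 Å after the step. At the transition state Pd4-P8 reads 2.29 Å; it is 2.27 Å before the step and 2.37 Å after the step. The angle P3-Pd4-P8 is 87° at all three points. How far does H1 sit from N6? H1···N6 runs from 2.3 Å through 2.6 Å in the transition state to 6.0 Å.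

OrbMol v2 approximates ωB97M-V/def2-TZVPD; a small network taught at that level on similar steps corrected the electronic energies. What does the energy profile look like? Numbers mean gas-phase electronic energy, counted from the first minimum. The path crosses a saddle point 5.8 kcal/mol above the start. A single starting conformer lies behind the barrier. The step ends 22.7 kcal/mol below its start. That leaves 28.5 kcal/mol for the reverse step.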